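Start with what is drawn, and trust nothing else yet: `CO[C:6](=[CH2:2])[O:5][CH2:4]/[CH:7]=[CH:9]/c1ccc([N+](=O)[O-])cc1>>CO[C:6]([CH2:2][C@H:9](c1ccc([N+](=O)[O-])cc1)[CH:7]=[CH2:4])=[O:5]`

C6 carries a methoxy group and O5, and it is double-bonded to the methylene end C2. O5 leads to C4, C4 leads to C7, and C7 is double-bonded to C9, which bears a para-nitrophenyl group. Which bonds must change? C2-C9 forms and O5-C4 breaks. C6-O5 rises to a double bond and C4-C7 rises to a double bond. C2-C6 drops to a single bond, and C7-C9 drops to a single bond. At the transition state the reacting atoms form a ring of six atoms, in the shape of a boat.

The step drawn here, read from left to right, is a Claisen-type [3,3]-sigmatropic rearrangement of an allyl vinyl or allyl aryl ether, sulfide or amine.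

What might such a change cost, and what might it pay? The forecaster reasoned that an ester carbonyl would be made at the expense of a weaker carbon-carbon double bond and a carbon-oxygen single bond. That trade should release a good deal of energy. The forecaster expected the nitrophenyl group on C9 to lose its conjugation with the alkene, and it reasoned that this would trim the energy released. The methoxy group on C6 should help the barrier, and the nitroaryl group on C9 should help mildly. The boat should cost more than a chair would.

A number means nothing until its convention is fixed. The setting, unless another is named: electronic energy, ωB97M-V/def2-TZVP//B3LYP-D3(BJ)/def2-SVP, the gas phase, with a barrier measured from the reactant at its lowest located minimum.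

How high is the saddle point, then? The climb comes to a barrier of 25.8 kcal/mol at ωB97M-V/def2-TZVP//B3LYP-D3(BJ)/def2-SVP in the gas phase, in electronic energy, above the reactant at its lowest located minimum. On that climb, the blind forecast of 27.0 kcal/mol for the barrier in electronic energy above the reactant at its lowest located minimum at ωB97M-V/def2-TZVP//B3LYP-D3(BJ)/def2-SVP in the gas phase came out 1.2 kcal/mol too high, which counts as a hit.

What does the bare electronic figure leave out? Zero-point energy is the vibrational energy that a molecule keeps even in its lowest state, and an electronic energy omits it. Including that term brings a barrier of 24.3 kcal/mol at ωB97M-V/def2-TZVP//B3LYP-D3(BJ)/def2-SVP in the gas phase, in electronic energy with zero-point energy, above the reactant at its lowest located minimum. The next kind of energy supplies a barrier of 24.0 kcal/mol at ωB97M-V/def2-TZVP//B3LYP-D3(BJ)/def2-SVP in the gas phase, in enthalpy, above the reactant at its lowest located minimum. Free energy in the harmonic treatment comes to a barrier of 26.3 kcal/mol at ωB97M-V/def2-TZVP//B3LYP-D3(BJ)/def2-SVP in the gas phase, in free energy (harmonic, 1 atm), above the reactant at its lowest located minimum. Handling the low modes apart brings a barrier of 25.3 kcal/mol at ωB97M-V/def2-TZVP//B3LYP-D3(BJ)/def2-SVP in the gas phase, in free energy (low modes after Grimme, 1 atm), above the reactant at its lowest located minimum. The standard state remains to be asked about, and its answers are a barrier of 26.3 kcal/mol at ωB97M-V/def2-TZVP//B3LYP-D3(BJ)/def2-SVP in the gas phase, in free energy (harmonic, 1 M), above the reactant at its lowest located minimum and a barrier of 25.3 kcal/mol at ωB97M-V/def2-TZVP//B3LYP-D3(BJ)/def2-SVP in the gas phase, in free energy (low modes after Grimme, 1 M), above the reactant at its lowest located minimum.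

From where is all this counted? Every barrier so far starts at the reactant at its lowest located minimum. The path itself starts at a minimum of its own. Measured from that point, the climb is a barrier of 21.4 kcal/mol at ωB97M-V/def2-TZVP//B3LYP-D3(BJ)/def2-SVP in the gas phase, in electronic energy, above the minimum at the reactant end of the path.

Where does the step lead? The calculation finds a -36.2 kcal/mol reaction energy at ωB97M-V/def2-TZVP//B3LYP-D3(BJ)/def2-SVP in the gas phase, in electronic energy, between the minima at the two ends of the path. It also shows a -33.5 kcal/mol reaction energy at B3LYP-D3(BJ)/def2-SVP in the gas phase, in electronic energy, between the minima at the two ends of the path. The step has a -34.0 kcal/mol reaction energy at ωB97M-V/def2-TZVP//B3LYP-D3(BJ)/def2-SVP in the gas phase, in electronic energy, between the reactant and the product, each at its lowest located minimum. The blind forecast of -20.0 kcal/mol for the reaction energy in electronic energy between the reactant and the product, each at its lowest located minimum at ωB97M-V/def2-TZVP//B3LYP-D3(BJ)/def2-SVP in the gas phase came out 14.0 kcal/mol too high.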